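`C/[N:5]=[CH:8]/[CH:1]=[N+:7]=[N-:9]>>C[n:5]1[cH:8][cH:1][n:7][n:9]1`

`C[Si](C)(C)[C:1](/[CH:8]=[N:5]/C)=[N+:7]=[N-:9]>>C[Si](C)(C)[c:1]1[cH:8][n:5](C)[n:9][n:7]1`

As drawn, from left to right, either reaction is a ring closure of an alpha-diazoimine to a 1,2,3-triazole.

The single change between the two structures is the group on C1: the hydrogen member has a hydrogen atom there, and the trimethylsilyl member has a trimethylsilyl group, attached through silicon. Each reactant is an open chain. A methyl group sits on the imine nitrogen N5, N5 is double-bonded to C8, and C8 is joined to the diazo carbon C1. From C1 the diazo unit runs through N7, which bears the formal positive charge, to the terminal N9, which bears the formal negative charge. In both members, N5-N9 forms between the imine nitrogen and the terminal diazo nitrogen, and this new bond closes the ring. As drawn, no bond breaks. With the ring written in localised bonds, N5-C8 and C1-N7 drop to single bonds and C8-C1 rises to a double bond. C1 is an end of C8-C1 and lies two bonds from N5 and two bonds from N9, so the varied group stands on the ring atom opposite the new bond. Each product contains a five-membered ring of three nitrogen atoms and two carbon atoms, with the charges of the diazo unit gone. The methyl group stays on N5 and a hydrogen atom stays on C8. The hydrogen member gives a triazole with hydrogen on C1, and the trimethylsilyl member gives a triazole with the trimethylsilyl group on C1.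

The numbers compared are electronic energies at B3LYP-D3(BJ)/def2-SVP; either member's barrier starts from the reactant at its lowest located minimum; the geometries come from the gas phase for both media; a gap is called only where it is larger than 1.0 kcal/mol.

In the gas phase the barrier is 7.9 kcal/mol for the hydrogen member and 13.5 kcal/mol for the trimethylsilyl member: the hydrogen member has the lower barrier, by 5.6 kcal/mol.

In a conductor-like polarizable continuum model of toluene, the hydrogen member has a barrier of 8.2 kcal/mol and the trimethylsilyl member one of 13.4 kcal/mol: the two lie 5.2 kcal/mol apart, and the hydrogen member has the lower barrier.

The hydrogen member's barrier moves by +0.3 kcal/mol from the gas phase to the conductor-like model of toluene, the trimethylsilyl member's by -0.1 kcal/mol; the gap between the two, counted as the trimethylsilyl member's barrier less the hydrogen member's, changes from +5.6 kcal/mol to +5.2 kcal/mol, by 0.4 kcal/mol.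

For the 31 pairs counted in this class, which 31 reactions make up, barriers move by 0.3 kcal/mol in the median, gaps by 0.3 kcal/mol, each taken without its sign; in eight of ten pairs the gap moves by 0.5 kcal/mol at most; the order that is called in the gas phase, in 18 pairs, stands in the conductor-like model of toluene in 17, is turned round in none and is too close to call in 1; the count takes in this pair too.

With a further pair of the class in view, carry the gap over from the gas phase to the conductor-like model of toluene unchanged and allow 0.5 kcal/mol, which covers eight cases of ten; a barrier by itself moves by 0.3 kcal/mol in the median, no further than a gap (0.3 kcal/mol); these numbers leave aside how near the continuum model comes to the truth.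

The gap of this pair moves by 0.4 kcal/mol, which lies within the 0.5 kcal/mol that covers eight cases of ten; and the order stands: the lower barrier is the hydrogen member's in the gas phase and in the conductor-like model of toluene.

How often such an estimate holds was counted on some computed cases of the class; for further cases it may hold less often.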